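`Cl[C:5]#[N+:4][O-:2].FC(F)(F)[N:8]=[CH2:7]`

Five atoms make the ring I have to watch: C5, N4, O2, C7 and N8. I want the drawing in front of me. The reaction is `Cl[C:5]#[N+:4][O-:2].FC(F)(F)[N:8]=[CH2:7]>>FC(F)(F)[N:8]1[C:5](Cl)=[N:4][O:2][CH2:7]1`. As drawn, from left to right, this step is a 1,3-dipolar cycloaddition of a nitrile oxide to an imine.

I read the left side. One partner is a chain: chlorine on C5, C5 joined by a triple bond to N4, N4 joined to O2. N4 carries the positive formal charge and O2 the negative one. The other partner has N8 doubly bonded to C7. C7 is a methylene end. N8 carries the trifluoromethyl group.

Now the right side. The chlorine still stands on C5. The trifluoromethyl group still stands on N8. C7 now sits between O2 and N8. The link between O2 and N4 is drawn single on both sides, and the formal charges are gone. I count the ring again: C5 to N4, N4 to O2, O2 to C7, C7 to N8, N8 back to C5. That closes five atoms.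

The atoms that take up new partners are C5 and O2 on one side, N8 and C7 on the other. C5-N8 forms. O2-C7 forms. No bond breaks in the drawing. C5-N4 drops to a double bond. N8-C7 drops to a single bond. That is my list for the drawing.

I fix my terms now. The level is B3LYP-D3(BJ)/def2-SVP in the gas phase and the energies are given in electronic energy, unless something else is named; a barrier is counted from the complex of the two partners. The bond orders are of Wiberg's kind, in the IAO basis.

I start with the two new bonds, C5-N8 and O2-C7. At 1% of the stretch of the path in which the bonds change the electronic energy at B3LYP-D3(BJ)/def2-SVP in the gas phase is 5.6 kcal/mol above the complex of the two partners, with C5-N8 at 2.54 Å (bond order 0.05), O2-C7 at 2.49 Å (0.08).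

Where does the transition state lie? The transition state lies at 34% of the stretch of the path in which the bonds change. How far have the bond changes come there? Judged by how far the bond changes have come, the transition state is early. How high does the path stand at that saddle point? The calculation gives a barrier in electronic energy above the complex of the two partners at B3LYP-D3(BJ)/def2-SVP in the gas phase that comes to 10.5 kcal/mol. Beside it stands a barrier in electronic energy above the complex of the two partners at ωB97M-V/def2-TZVP//B3LYP-D3(BJ)/def2-SVP in the gas phase that comes to 12.5 kcal/mol.

Along the path the bonds change in one stage. I go back to C5 and N8, then to O2 and C7, past the top of the climb. At 99% of the stretch of the path in which the bonds change the electronic energy at B3LYP-D3(BJ)/def2-SVP in the gas phase is 32.3 kcal/mol below the complex of the two partners, with C5-N8 at 1.48 Å (bond order 0.97), O2-C7 at 1.48 Å (0.91). The point at 99% of that stretch is not the path's end: its energy stands 6.4 kcal/mol above the minimum at the product end of the path. Then comes a reaction energy in electronic energy between the minima at the two ends of the path at B3LYP-D3(BJ)/def2-SVP in the gas phase that comes to -38.7 kcal/mol.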